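Question: what barrier and what transition state does this step have, and how close did a forecast from the structures alone come?

The forecaster could see the two structures, the bonds that change, the level and the medium, and it could see no number of the calculation. The step as drawn is `C[Si](C)(C)C[C:3](=O)[O:4]/[CH:6]=[CH:7]\[CH:5]=[N:1]\C>>C[Si](C)(C)C[C:3](=O)[N:1](C)/[CH:5]=[CH:7]\[CH:6]=[O:4]`. As drawn, from left to right, this step is a 1,5-shift of an acyl group from oxygen to nitrogen. On the left, C3 is the carbonyl carbon of an ester group; it carries a trimethylsilylmethyl group and is bonded to O4. O4 stands at one end of the chain through C6, C7 and C5, and the other end of that chain is the imine nitrogen N1, which bears a methyl group. On the right, C3 is bonded to N1 in an amide group, and O4 is the oxygen of an aldehyde. N1-C3 forms and O4-C3 breaks. Along the chain, C6-O4 rises to a double bond and C5-C7 rises to a double bond. N1-C5 drops to a single bond and C7-C6 drops to a single bond.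

The forecaster pictured a cyclic transition state through C3, O4, C6, C7, C5 and N1. It reasoned that the nitrogen lone pair would attack the carbonyl carbon as the enol oxygen left. The forecaster thought that the methyl on N1 would add some nucleophilicity to that nitrogen. It judged that the trimethylsilylmethyl group would neither strongly assist nor block the attack. The forecaster argued that the electrons of the enol oxygen would flow into the chain, which should make that oxygen a good internal leaving group. The forecaster assumed that the product would be clearly more stable than the reactant, and it concluded that the transfer should be exothermic. The forecaster reasoned that an exothermic concerted transfer through a cyclic arrangement should have a central transition state. It guessed a barrier, a length for N1-C3 and a length for O4-C3 at the transition state.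

The height comes next. The level is ωB97M-V/def2-TZVP//B3LYP-D3(BJ)/def2-SVP in the gas phase and the energies are given in free energy (harmonic, 1 M), unless something else is named; a barrier is counted from the reactant at its lowest located minimum. As for the climb itself, with the saddle point and the minima on both sides kept as optimised at B3LYP-D3(BJ)/def2-SVP, the barrier in free energy (harmonic, 1 M) above the reactant at its lowest located minimum in the gas phase comes to 15.9 kcal/mol at B3LYP-D3(BJ)/def2-SVP, 18.7 kcal/mol at M06-2X/6-311+G(d,p), 17.8 kcal/mol at PBE0-D3(BJ)/def2-TZVP, 19.8 kcal/mol at ωB97X-D/def2-TZVP and 18.8 kcal/mol at ωB97M-V/def2-TZVP. The blind forecast of 27.0 kcal/mol for the barrier in free energy (harmonic, 1 M) above the reactant at its lowest located minimum at ωB97M-V/def2-TZVP//B3LYP-D3(BJ)/def2-SVP in the gas phase lies 8.2 kcal/mol over the calculated value.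

The saddle point has a single imaginary frequency of 320i cm-1. In that mode, N1-C3 makes up 74% of the stretching of the two forming and breaking bonds in the imaginary mode, and O4-C3 makes up 26% of the stretching of the two forming and breaking bonds in the imaginary mode. The ester linkage has O4-C3 measuring 1.39 Å at the reactant end of the path. The optimised saddle point has O4-C3 measuring 1.58 Å at the transition state. The forecast of 1.85 Å for O4-C3 is 0.27 Å longer than the calculated value.

On the nitrogen side, the amide product carries N1-C3 measuring 1.43 Å at the product end of the path. The computed saddle point has N1-C3 measuring 1.86 Å at the transition state. The forecast of 1.95 Å for N1-C3 is 0.09 Å longer than the calculated value and counts as a hit.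

That leaves the question of how far the bonds have moved. The bond orders are of Wiberg's kind, in the IAO basis and the charges are IAO charges, at B3LYP-D3(BJ)/def2-SVP. The calculation has N1-C3 with a bond order of 0.46 at the transition state and O4-C3 with a bond order of 0.65. Along the chain stand C5-C7 with a bond order of 1.23 and C6-O4 with a bond order of 1.27. The remaining chain bonds are N1-C5 with a bond order of 1.66 and C7-C6 with a bond order of 1.55. N1-C3 has covered 42% of the way to its product bond order, and O4-C3 has covered 32% of the way to its product bond order. On average the two forming and breaking bonds stand at 37% of their change in bond order. The blind forecast that the transition state would be central does not hold: the transition state is early.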